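`C=C[N:9]=[N+:7]=[N-:6].C[C:4](C)=[CH2:5]`

Start with the ring of atoms in which the bonds change: at the saddle point of this step the reacting atoms N9, N7, N6, C5 and C4 form a ring of five atoms, and you can find each of them in the reaction as drawn, `C=C[N:9]=[N+:7]=[N-:6].C[C:4](C)=[CH2:5]>>C=C[N:9]1[N:7]=[N:6][CH2:5][C:4]1(C)C`. The step drawn here, read from left to right, is a 1,3-dipolar cycloaddition of an azide to an alkene.

What are the two partners? On the left stands `C=C[N:9]=[N+:7]=[N-:6]`, an azide. Its three nitrogens make a chain, N9, N7, N6, with a formal positive charge on the middle atom N7 and a formal negative charge on the terminal atom N6. N9 is the nitrogen that carries a substituent, a vinyl group, and that is the only group the azide bears. Beside it stands `[CH2:5]=[C:4](C)C`, an alkene of four carbons, whose double bond joins C4 and C5.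

What sits on those two carbons? C4 bears two methyl groups and no hydrogen. C5 is a methylene end, with two hydrogens and no carbon group. Now count what each partner brings to the reacting atoms: the azide brings N9, N7 and N6, and the alkene brings C4 and C5.

Which atoms meet? Read the labels across the arrow to the product, `C=C[N:9]1[N:7]=[N:6][CH2:5][C:4]1(C)C`. N9 is now bonded to C4, and N6 is bonded to C5. Two bonds form, then: N9-C4 and N6-C5. As drawn, no bond breaks outright. N9-N7 drops to a single bond, and C4-C5 drops to a single bond. The formal charges on N7 and N6 are gone from the product.

And what does each atom carry on the right of the arrow? C4 is bonded to N9, to C5 and to its two methyl groups, and it still holds no hydrogen. C5 stands between N6 and C4 with its two hydrogens. N9 keeps its vinyl group, whose carbon-carbon double bond is drawn on both sides of the arrow. N7 and N6 carry no substituent on either side. So the nitrogen with the vinyl group meets the carbon with the two methyl groups, and the bare terminal nitrogen meets the methylene end.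

At B3LYP-D3(BJ)/def2-SVP in the gas phase: electronic energies, counted from the complex of the two partners; a bond's progress is the share made of its change in Wiberg bond order between the path's two ends. This step's barrier is 19.1 kcal/mol and its reaction energy -22.1 kcal/mol. At the saddle point N9-C4 measures 2.23 Å (bond order 0.26) and N6-C5 measures 2.10 Å (bond order 0.39). The 434 steps of its class, computed alike, have a median of 35% for how far the two forming bonds have come at the saddle point, and eight of ten lie between 26% and 39%; here it is 33% on the mean: this step lies inside that span. Of these steps the half with a reaction energy of -21.0 kcal/mol or under has its saddle points at a median of 34%, the other half at 37%: in this class the bonds have come less far at the saddle points of the more downhill steps; this step is of the more downhill half. Three classes computed alike, in the order of their median reaction energies, each with that median and with the median of how far the bonds have come at its saddle points: a 1,3-dipolar cycloaddition of a nitrile imine to an alkyne, 149 steps: -107.9 kcal/mol, 15%; this step's class, 434 steps: -21.0 kcal/mol, 35%; a cheletropic loss of sulfur dioxide from a 3-sulfolene to a diene, 408 steps: +1.1 kcal/mol, 54%. On a next step of this step's class allow for 9 points to either side of the class's median: eight of ten or more of its steps lie within that; less far the more downhill that next step is. At the more reliable ωB97M-V/def2-TZVP the median reaction energy for the cheletropic loss of sulfur dioxide from a 3-sulfolene to a diene would be about +14 kcal/mol in place of +1.1 kcal/mol.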